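Reading the drawing: two copies of one small molecule, and on each carbon an imine nitrogen, an amino nitrogen and one hydrogen: `[H]/N=[CH:6]/[NH2:2].[H]/N=[CH:1]/N>>[H]/N=[CH:6]/[C:1](N)=N\[H].[NH3:2]`. In this step a carbon-carbon bond forms, a hydrogen-nitrogen bond forms, a carbon-hydrogen bond breaks and a carbon-nitrogen bond breaks; the steps of its class, steps that start from two molecules, taken from a public data set and computed anew, all share this pattern of bonds between the same elements. The class takes in which changing bonds share an atom and leaves out all else in a structure; in size the members go up to 10 non-hydrogen atoms. The labels give the two copies different parts. In `[H]/N=[CH:6]/[NH2:2]` the reacting carbon is C6, and N2 is the nitrogen of its amino group. C6 also bears one hydrogen and the imine nitrogen, which carries a hydrogen of its own. In `[H]/N=[CH:1]/N` the reacting carbon is C1, and H1 is the hydrogen on it. The other two groups on C1 are an amino group and an imine nitrogen with one hydrogen. Between these named atoms two bonds form, C6-C1 and N2-H1, and two break, C1-H1 and N2-C6. H1 passes from carbon to nitrogen. At the saddle point C6, C1, H1 and N2 form a ring of four atoms. New in `[H]/N=[CH:6]/[C:1](N)=N\[H]` is the C6-C1 bond: C6 now bears C1 in the place of N2, and C1 bears C6 in the place of H1. N2 now has the former H1 as its third hydrogen, in ammonia, `[NH3:2]`. Barriers from the separated molecules, in electronic energy, in the gas phase, on geometries optimised at B3LYP-D3(BJ)/def2-SVP. 70.8 kcal/mol at B3LYP-D3(BJ)/def2-SVP, 75.2 kcal/mol at ωB97M-V/def2-TZVP: this step's barrier moves by +4.4 kcal/mol between the two. Its class, 130 steps computed alike, has a median of +4.6 kcal/mol for that change, with eight of ten from +3.1 kcal/mol to +6.4 kcal/mol: this step lies inside that span. Add the class's median to a barrier at B3LYP-D3(BJ)/def2-SVP: in eight of ten or more of these steps the sum lay within 1.8 kcal/mol of the barrier at ωB97M-V/def2-TZVP; on a next step of the class allow for as much. If nothing is added, this step's barrier at B3LYP-D3(BJ)/def2-SVP is 4.4 kcal/mol off the one at ωB97M-V/def2-TZVP; the class's median added gives a sum of 75.4 kcal/mol, 0.2 kcal/mol away: within the allowance. The 130 steps counted include this step.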